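`CC[S@:7]([CH2:9][CH3:3])=[N:5]S(=O)(=O)c1ccccc1`

Sulfur S7 carries two ethyl groups and a double bond to N5, and N5 in turn bears a benzenesulfonyl group. One ethyl group is the reacting one: its methylene carbon C9 is joined to S7, and its methyl carbon C3 holds the hydrogen H3. The step as drawn is `CC[S@:7]([CH2:9][CH3:3])=[N:5]S(=O)(=O)c1ccccc1>>[CH2:3]=[CH2:9].CC[S:7][NH:5]S(=O)(=O)c1ccccc1`. The step drawn here, read from left to right, is a syn elimination of a sulfilimine over five centres, the nitrogen taking the beta hydrogen, giving an alkene and a sulfenamide. In this drawing H3-N5 forms, H3-C3 breaks and C9-S7 breaks.

From these structures the forecaster reasoned that the benzenesulfonyl group would pull electron density from N5 and make the hydrogen transfer less favourable. It reasoned that a sulfilimine nitrogen would still be softer and more basic than a sulfoxide oxygen, so the elimination should be easier than the sulfoxide one. The forecaster judged that neither C3 nor C9 carried an activating group, so no stabilisation should reach the carbanion-like character developing at C3. For the reaction energy, the forecaster weighed a carbon-sulfur bond and a carbon-hydrogen bond against a nitrogen-hydrogen bond and the pi component of a carbon-carbon double bond. It assumed that the sulfur-nitrogen double bond would give up little pi energy on relaxing to a single bond. The forecaster concluded that the step should come out uphill in electronic energy.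

Energies are given in electronic energy at ωB97M-V/def2-TZVP//B3LYP-D3(BJ)/def2-SVP in the gas phase and a barrier is counted from the reactant at its lowest located minimum, unless something else is named. For the saddle point the calculation gives a barrier of 34.8 kcal/mol at ωB97M-V/def2-TZVP//B3LYP-D3(BJ)/def2-SVP in the gas phase, in electronic energy, above the reactant at its lowest located minimum. The blind forecast of 27.0 kcal/mol for the barrier in electronic energy above the reactant at its lowest located minimum at ωB97M-V/def2-TZVP//B3LYP-D3(BJ)/def2-SVP in the gas phase lies 7.8 kcal/mol under the calculated value.

The first correction to this figure is the zero-point energy, which leads to a barrier of 31.1 kcal/mol at ωB97M-V/def2-TZVP//B3LYP-D3(BJ)/def2-SVP in the gas phase, in electronic energy with zero-point energy, above the reactant at its lowest located minimum. At B3LYP-D3(BJ)/def2-SVP in the gas phase, electronic energy with zero-point energy in place of electronic energy lowers the barrier, counted from the reactant at its lowest located minimum, by 3.7 kcal/mol. The enthalpy of activation is the enthalpy difference between the saddle point and the reactant, which includes the zero-point and thermal energy of each. In these terms the climb comes to a barrier of 30.9 kcal/mol at ωB97M-V/def2-TZVP//B3LYP-D3(BJ)/def2-SVP in the gas phase, in enthalpy, above the reactant at its lowest located minimum. At B3LYP-D3(BJ)/def2-SVP in the gas phase, enthalpy in place of electronic energy lowers the barrier, counted from the reactant at its lowest located minimum, by 3.9 kcal/mol. The free-energy figure is a barrier of 31.5 kcal/mol at ωB97M-V/def2-TZVP//B3LYP-D3(BJ)/def2-SVP in the gas phase, in free energy (harmonic, 1 atm), above the reactant at its lowest located minimum. At B3LYP-D3(BJ)/def2-SVP in the gas phase, free energy (harmonic, 1 atm) in place of electronic energy lowers the barrier, counted from the reactant at its lowest located minimum, by 3.3 kcal/mol. The treatment of the low modes brings a barrier of 31.4 kcal/mol at ωB97M-V/def2-TZVP//B3LYP-D3(BJ)/def2-SVP in the gas phase, in free energy (low modes after Grimme, 1 atm), above the reactant at its lowest located minimum. A change of standard state brings a barrier of 31.5 kcal/mol at ωB97M-V/def2-TZVP//B3LYP-D3(BJ)/def2-SVP in the gas phase, in free energy (harmonic, 1 M), above the reactant at its lowest located minimum. With both changes, the figure is a barrier of 31.4 kcal/mol at ωB97M-V/def2-TZVP//B3LYP-D3(BJ)/def2-SVP in the gas phase, in free energy (low modes after Grimme, 1 M), above the reactant at its lowest located minimum.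

The same geometries also serve other methods. One set of structures, the saddle point and the minima on both sides as optimised at B3LYP-D3(BJ)/def2-SVP, gives a barrier in electronic energy above the reactant at its lowest located minimum in the gas phase of 23.1 kcal/mol at B3LYP-D3(BJ)/def2-SVP, 28.7 kcal/mol at B3LYP-D3(BJ)/def2-TZVP, 29.2 kcal/mol at ωB97X-D/6-311+G(d,p), 34.1 kcal/mol at ωB97X-D/def2-TZVP and 34.8 kcal/mol at ωB97M-V/def2-TZVP. Three comparisons start from the level of the geometries. In the first, from B3LYP-D3(BJ)/def2-SVP to B3LYP-D3(BJ)/def2-TZVP//B3LYP-D3(BJ)/def2-SVP the barrier, counted from the reactant at its lowest located minimum, rises by 5.6 kcal/mol; both barriers are in electronic energy in the gas phase. In the second, from B3LYP-D3(BJ)/def2-SVP to ωB97X-D/6-311+G(d,p)//B3LYP-D3(BJ)/def2-SVP the barrier, counted from the reactant at its lowest located minimum, rises by 6.1 kcal/mol; both barriers are in electronic energy in the gas phase. In the third, from B3LYP-D3(BJ)/def2-SVP to ωB97X-D/def2-TZVP//B3LYP-D3(BJ)/def2-SVP the barrier, counted from the reactant at its lowest located minimum, rises by 11.0 kcal/mol; both barriers are in electronic energy in the gas phase.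

The step ends with a reaction energy of 2.7 kcal/mol at ωB97M-V/def2-TZVP//B3LYP-D3(BJ)/def2-SVP in the gas phase, in electronic energy, between the minima at the two ends of the path. The same path carries a reaction energy of -5.3 kcal/mol at B3LYP-D3(BJ)/def2-SVP in the gas phase, in electronic energy, between the minima at the two ends of the path. The products apart come to a reaction energy of 7.3 kcal/mol at ωB97M-V/def2-TZVP//B3LYP-D3(BJ)/def2-SVP in the gas phase, in electronic energy, between the separate, relaxed molecules of the two sides. The blind forecast of 5.0 kcal/mol for the reaction energy in electronic energy between the separate, relaxed molecules of the two sides at ωB97M-V/def2-TZVP//B3LYP-D3(BJ)/def2-SVP in the gas phase lies 2.3 kcal/mol under the calculated value.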